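In `N#C[C:3]#[N+:9][O-:7].O=C/[CH:5]=[CH:4]/c1ccco1>>N#C[C:3]1=[N:9][O:7][C@@H:5](C=O)[C@@H:4]1c1ccco1` two bonds have to be made, C3-C4 and O7-C5. C3 is the carbon that carries the cyano group, and O7 is the oxygen on N9. C4 and C5 are the two carbons of the alkene, C4 with the furan ring and C5 with the carbonyl group. C4-C5 drops to a single bond. C3-N9, drawn triple on the left, stands double on the right. C3, C4, C5, O7 and N9 make up the five-membered ring of the product. As drawn, from left to right, this step is a 1,3-dipolar cycloaddition of a nitrile oxide to an alkene.

What structures do the energies rest on? The saddle point and the minima on both sides were optimised at B3LYP-D3(BJ)/def2-SVP. At the saddle point the reacting atoms form a ring of five atoms, and the shape is s-cis: the non-reacting carbonyl group on C5 has its oxygen on the same side of its bond to C5 as the double bond C4-C5. Every other level here is a single point on those structures.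

How high is the barrier at each level? Unless something else is named, an energy here is an electronic energy at B3LYP-D3(BJ)/def2-SVP in the gas phase, and a barrier is counted from the separated molecules. The calculation gives the step a barrier in electronic energy above the separated molecules at B3LYP-D3(BJ)/def2-SVP in the gas phase that comes to 12.2 kcal/mol. The first single point brings a barrier in electronic energy above the separated molecules at B3LYP/def2-SVP//B3LYP-D3(BJ)/def2-SVP in the gas phase that comes to 20.1 kcal/mol. The second single point brings a barrier in electronic energy above the separated molecules at M06-2X/6-311+G(d,p)//B3LYP-D3(BJ)/def2-SVP in the gas phase that comes to 16.9 kcal/mol.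

What separates the two sides of the step in energy? For the product `N#CC1=NO[C@@H](C=O)[C@@H]1c1ccco1` the optimisation level yields a -29.7 kcal/mol reaction energy in electronic energy between the separate, relaxed molecules of the two sides at B3LYP-D3(BJ)/def2-SVP in the gas phase. The first single point yields a -22.9 kcal/mol reaction energy in electronic energy between the separate, relaxed molecules of the two sides at B3LYP/def2-SVP//B3LYP-D3(BJ)/def2-SVP in the gas phase. The second single point yields a -40.5 kcal/mol reaction energy in electronic energy between the separate, relaxed molecules of the two sides at M06-2X/6-311+G(d,p)//B3LYP-D3(BJ)/def2-SVP in the gas phase.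

What does the dispersion term do to the barrier? At B3LYP-D3(BJ)/def2-SVP, in electronic energy, the D3(BJ) dispersion term lowers the barrier, counted from the separated molecules, by 7.9 kcal/mol.

And how far does the last single point stand from the level of the optimisation? In electronic energy in the gas phase, the change from B3LYP-D3(BJ)/def2-SVP to M06-2X/6-311+G(d,p)//B3LYP-D3(BJ)/def2-SVP raises the barrier, counted from the separated molecules, by 4.7 kcal/mol.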